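`N#Cc1ccc([N:4]=[N+:1]=[N-:3])cc1.C[C:6]([N+](=O)[O-])=[CH2:9]`

You want the bonds made and broken, so read the labels N4, N1, N3, C6 and C9 in this reaction: `N#Cc1ccc([N:4]=[N+:1]=[N-:3])cc1.C[C:6]([N+](=O)[O-])=[CH2:9]>>C[C@@:6]1([N+](=O)[O-])[N:3]=[N:1][N:4](c2ccc(C#N)cc2)[CH2:9]1`. As drawn, from left to right, this step is a 1,3-dipolar cycloaddition of an azide to an alkene. What are the two molecules? The left one, `N#Cc1ccc([N:4]=[N+:1]=[N-:3])cc1`, is an aryl azide: a benzene ring with a cyano group on one carbon and the azide chain on the opposite ring carbon. Walk along that chain. N4 is the nitrogen attached to the ring, N1 is the middle nitrogen with the formal plus charge, and N3 is the terminal nitrogen with the formal minus charge. The right one, `[CH2:9]=[C:6](C)[N+](=O)[O-]`, is an alkene. One alkene carbon, C6, carries a methyl group and a nitro group; the other, C9, is a methylene end with two hydrogens. Which bonds have to be made? N4-C9 forms, and N3-C6 forms. Which bonds lose order as drawn? N4-N1 drops to a single bond, and C9-C6 drops to a single bond. And N1-N3? You see it drawn as a double bond on both sides of the arrow. Does anything break outright? No: as drawn, every atom keeps its old neighbours. At the saddle point the reacting atoms form a ring of five atoms. The product, `C[C@:6]1([N+](=O)[O-])[CH2:9][N:4](c2ccc(C#N)cc2)[N:1]=[N:3]1`, holds a new five-membered ring, a triazoline, closed by N4-C9 and N3-C6. C6 now bears the methyl group, the nitro group, N3 and C9, and it is drawn with one defined configuration. N4 bears the aryl ring, N1 and C9, and N1 and N3 carry no formal charge. Geometries from B3LYP-D3(BJ)/def2-SVP; on them electronic energies in the gas phase, barriers from the separated molecules. 12.4 kcal/mol at B3LYP-D3(BJ)/def2-SVP, 16.0 kcal/mol at B3LYP-D3(BJ)/def2-TZVP: this step's barrier moves by +3.6 kcal/mol between the two. Among the 443 steps of its class computed alike the median move is +4.2 kcal/mol; between +3.4 kcal/mol and +5.3 kcal/mol lie eight of ten: this step lies inside that span. For a next step of this class computed alike: add the class's median to the barrier at B3LYP-D3(BJ)/def2-SVP and allow for 1.1 kcal/mol: so near the sum came to the barrier at B3LYP-D3(BJ)/def2-TZVP in eight of ten or more of these steps. On this step itself 12.4 kcal/mol with the median added gives 16.6 kcal/mol, 0.6 kcal/mol from the 16.0 kcal/mol at B3LYP-D3(BJ)/def2-TZVP: within that allowance.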